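The forecaster thought first of a methane loss within one molecule. In `C=[C:8]([CH3:1])[NH:7][NH:6]O` the methyl carbon C1 sits on C8, C8 is bonded to N7, N7 to N6, and N6 carries H6 and the hydroxyl group. The drawn products are `[CH4:1]` and `C=[C-:8]/[NH+:7]=[N:6]\O`. C1-H6 forms, while C1-C8 breaks and N6-H6 breaks. The reacting atoms H6, N6, N7, C8 and C1 close a ring of five atoms at the saddle point.

The forecaster reasoned that a hydrogen transfer through five centres would be geometrically more demanding than one through six. It reasoned that cutting a carbon-carbon single bond to set methane free should be among the hardest fragmentations, since a methyl group was thought to be a poor leaving group. The forecaster judged the remaining fragment to be costly as well, since it pictured a carbanion at C8 next to a positively charged nitrogen with few ways to spread the charge. The hydroxyl group on N6 was expected to help the nitrogen-nitrogen bond gain double-bond character, but the forecaster thought that this help would fall short of the cost of the fragment. From a costly product and a demanding ring the forecaster inferred that the barrier should be very large and that the saddle point should lie late. It expected the carbon-carbon bond to be largely cut there, and it expected H6 to be past the midpoint of its way to C1. The forming bond to hydrogen was therefore guessed to be stretched but closer to its final length than the breaking one would be to its starting length.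

The geometry comes before the energy. In the optimised structures the forming bond goes toward a C1-H6 distance of 1.10 Å at the product end of the path, and the saddle point has a C1-H6 distance of 1.31 Å at the transition state. The forecast of 1.40 Å for C1-H6 was 0.09 Å too long, which counts as a hit. The bond from nitrogen to hydrogen starts with an N6-H6 distance of 1.02 Å at the reactant end of the path and reaches an N6-H6 distance of 1.40 Å at the transition state. On this second length, the forecast of 1.32 Å for N6-H6 was 0.08 Å too short, which counts as a hit. The carbon-carbon bond is found with a C1-C8 distance of 1.50 Å at the reactant end of the path and a C1-C8 distance of 2.25 Å at the transition state.

How far has each bond changed at the saddle point? For this question, bond orders are Wiberg bond orders in the IAO basis and charges are IAO charges, at B3LYP-D3(BJ)/def2-SVP. The calculation finds that C1-H6 has covered 56% of the way to its product bond order at the transition state, and that N6-H6 has covered 58% of the way to its product bond order. For the third bond, C1-C8 has covered 66% of the way to its product bond order. On average the three forming and breaking bonds stand at 60% of their change in bond order. As for the course of the path, along the path the bonds change in one stage. The position of the saddle point: the blind forecast that the transition state would be late holds: the saddle point is late.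

The height of the climb remains. For the energies, the level is ωB97M-V/def2-TZVP//B3LYP-D3(BJ)/def2-SVP in the gas phase and the energies are given in electronic energy, unless something else is named; a barrier is counted from the minimum at the reactant end of the path. Between its two ends the step has a 58.4 kcal/mol reaction energy in electronic energy between the minima at the two ends of the path at ωB97M-V/def2-TZVP//B3LYP-D3(BJ)/def2-SVP in the gas phase. Across the three functionals, the barrier in electronic energy above the minimum at the reactant end of the path in the gas phase, always with the saddle point and the minima on both sides as optimised at B3LYP-D3(BJ)/def2-SVP, comes to 90.1 kcal/mol at B3LYP-D3(BJ)/def2-SVP, 94.6 kcal/mol at M06-2X/def2-TZVP and 94.2 kcal/mol at ωB97M-V/def2-TZVP. The blind forecast of 62.0 kcal/mol for the barrier in electronic energy above the minimum at the reactant end of the path at ωB97M-V/def2-TZVP//B3LYP-D3(BJ)/def2-SVP in the gas phase was 32.2 kcal/mol too low.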